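`C[C:8](C#N)=[N+:1]=[N-:3].C[C:4](C1CC1)=[S:7]`

Five atoms form the ring in which the bonds change: C8, N1 and N3 of one molecule, C4 and S7 of the other. As drawn, the step runs `C[C:8](C#N)=[N+:1]=[N-:3].C[C:4](C1CC1)=[S:7]>>C[C@:8]1(C#N)[N:1]=[N:3][C@@:4](C)(C2CC2)[S:7]1`. The step drawn here, read from left to right, is a 1,3-dipolar cycloaddition of a diazo compound to a thiocarbonyl group. Partner A is `C[C:8](C#N)=[N+:1]=[N-:3]`, which bears N1, N3 and C8, and partner B is `C[C:4](=[S:7])C1CC1`, which bears C4 and S7. C8 carries a methyl group and a cyano group and is doubly bonded to N1, and N1 is doubly bonded to the terminal N3. C4 carries a methyl group and a cyclopropyl group and is doubly bonded to S7. Two bonds form, C8-S7 and N3-C4, and these close the ring. C8-N1 drops to a single bond, and S7-C4 drops to a single bond. C8 keeps its methyl and cyano groups and C4 its methyl and cyclopropyl groups, so each of these carbons has four neighbours in the product.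

Do the two new bonds form in one movement, or does one of them open the way for the other? Where on the path between the two ends does the saddle point lie? Which partner gives electrons to the other? What does it take to bend each partner into shape, and how high is the barrier?

The optimised saddle point has 2.47 Å for C8-S7 and 2.14 Å for N3-C4 at the transition state. In the product the same two bonds stand at C8-S7 at 1.85 Å at the product end of the path and N3-C4 at 1.48 Å. By bond order is meant the Wiberg bond order in the IAO basis, by charge the IAO charge, at B3LYP-D3(BJ)/def2-SVP. C8-S7 has made 34% of its change in bond order at the transition state, and N3-C4 has made 35% of its change in bond order. The path has a single stage, and along the path N3-C4 and C8-S7 change together. The saddle point is early. Of the bonds that the reactants bring, the saddle point keeps a bond order of 1.23 for C8-N1 at the transition state, a bond order of 1.45 for S7-C4 and a bond order of 2.26 for N1-N3.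

The frontier orbitals give one measure of the direction of electron flow: the gap from the HOMO of partner B to the LUMO of partner A at B3LYP-D3(BJ)/def2-SVP, 3.5 eV, is smaller than the gap from the HOMO of partner A to the LUMO of partner B at B3LYP-D3(BJ)/def2-SVP, 4.9 eV. As for charge, partner A has given up 0.09 e of charge at the transition state, and partner B has taken up 0.09 e of charge at the transition state.

The setting, unless another is named: free energy (harmonic, 1 atm), ωB97M-V/def2-TZVP//B3LYP-D3(BJ)/def2-SVP, the gas phase, with a barrier measured from the complex of the two partners. For the bending of each partner, the electronic distortion energy of partner A at B3LYP-D3(BJ)/def2-SVP in the gas phase, 17.9 kcal/mol, is larger than that of partner B, 6.2 kcal/mol. The 17.9 kcal/mol of electronic energy to distort partner A, the 6.2 kcal/mol of electronic energy to distort partner B and the electronic interaction energy of -19.0 kcal/mol between them add up to the barrier of 5.1 kcal/mol in electronic energy above the separated molecules at B3LYP-D3(BJ)/def2-SVP in the gas phase. Back in free energy, the calculation gives a barrier of 18.4 kcal/mol at ωB97M-V/def2-TZVP//B3LYP-D3(BJ)/def2-SVP in the gas phase, in free energy (harmonic, 1 atm), above the complex of the two partners. The step ends with a -17.5 kcal/mol reaction energy at ωB97M-V/def2-TZVP//B3LYP-D3(BJ)/def2-SVP in the gas phase, in free energy (harmonic, 1 atm), between the minima at the two ends of the path.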